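Let us start with what stands on the reacting atoms. The diene `CO[C:2]([CH:8]=[CH2:6])=[CH2:5]` carries a methoxy group on C2, one of its two inner carbons; C8 is the other inner carbon and bears only hydrogen, and C5 and C6 are the two methylene ends. The partner `CO/[CH:4]=[CH:1]/[N+](=O)[O-]` has a nitro group on C1 and a methoxy group on C4, and these two groups stand on opposite sides of the double bond as drawn.

Now we follow the bonds to the product `CO[C:2]1=[CH:8][CH2:6][C@@H:4](OC)[C@H:1]([N+](=O)[O-])[CH2:5]1`. C6-C4 forms and C5-C1 forms, so the methylene end next to the methoxy-bearing C2 is joined to the nitro carbon, and the other methylene end is joined to the methoxy carbon of the partner. C6-C8 drops to a single bond, C2-C5 drops to a single bond, C4-C1 drops to a single bond, and C8-C2 rises to a double bond. The product as drawn is a cyclohexene with its double bond beside the ring methoxy group.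

At the saddle point the reacting atoms form a ring of six atoms, and the arrangement is exo. The geometries we have, saddle point and minima on both sides, were optimised at B3LYP-D3(BJ)/def2-SVP in the gas phase. All other levels are single points on those geometries.

What we want to ask is this: how high is the barrier, and how much does the number depend on the level that is named with it? A convention comes before any number: energies are given in electronic energy at B3LYP-D3(BJ)/def2-SVP in the gas phase, unless something else is named, and a barrier is counted from the separated molecules.

We take the shifts one level after another, beginning with the change of basis set alone. Set against B3LYP-D3(BJ)/def2-SVP, B3LYP-D3(BJ)/6-31G(d)//B3LYP-D3(BJ)/def2-SVP moves the barrier, counted from the separated molecules, by 0.8 kcal/mol, which counts as about the same, both in electronic energy in the gas phase. Next comes the level with the other name and the triple-zeta basis. Set against B3LYP-D3(BJ)/def2-SVP, ωB97M-V/def2-TZVP//B3LYP-D3(BJ)/def2-SVP raises the barrier, counted from the separated molecules, by 7.5 kcal/mol, both in electronic energy in the gas phase. Then its relative. Set against B3LYP-D3(BJ)/def2-SVP, ωB97X-D/def2-TZVP//B3LYP-D3(BJ)/def2-SVP raises the barrier, counted from the separated molecules, by 8.6 kcal/mol, both in electronic energy in the gas phase.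

With the shifts on the board, we write the barriers themselves beside them, in the same order of levels: keeping the structures of the saddle point and of the minima on both sides as B3LYP-D3(BJ)/def2-SVP gave them, the barrier in electronic energy above the separated molecules in the gas phase is 17.1 kcal/mol at B3LYP-D3(BJ)/def2-SVP, 16.3 kcal/mol at B3LYP-D3(BJ)/6-31G(d), 24.6 kcal/mol at ωB97M-V/def2-TZVP and 25.7 kcal/mol at ωB97X-D/def2-TZVP.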